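Start at the reactant end of the path, and take your time over the reaction as drawn: `Clc1ccc([C:5]#[N+:6][S-:9])cc1.N#CC[CH:1]=[CH2:4]>>N#CC[C@H:1]1[C:5](c2ccc(Cl)cc2)=[N:6][S:9][CH2:4]1`. On the left of the arrow you have two molecules. In the first, look at the chain of three atoms C5, N6 and S9, with C5 triple-bonded to N6 and S9 attached to N6 alone. C5 also carries a benzene ring, and that ring bears a chlorine para to C5. In the second molecule, C1 and C4 share a double bond. C4 is a terminal methylene, and C1 carries a hydrogen and a methylene that leads on to the cyano group.

Now read the right side of the arrow, atom by atom. C5 is joined to C1, and S9 is joined to C4, so two bonds form: C5-C1 and S9-C4. C1-C4 drops to a single bond. C5-N6 is drawn triple on the left and double on the right. S9 stays attached to N6. Count round the new ring and you get five members: three carbons, one nitrogen and one sulfur. The benzene ring with its chlorine and the cyano group with its methylene are drawn alike on both sides, so you can set them aside.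

What kind of step is this?

The step drawn here, read from left to right, is a 1,3-dipolar cycloaddition of a nitrile sulfide to an alkene.

We need two conventions for the walk along the path. Unless something else is named, an energy here is an electronic energy at B3LYP-D3(BJ)/def2-SVP in the gas phase, and a barrier is counted from the complex of the two partners. By bond order is meant the Wiberg bond order in the IAO basis.

The path runs in one stage. Where on that path does the transition state lie? The transition state lies at 42% of the stretch of the path in which the bonds change. Judged by how far the bond changes have come, the transition state is early.

How far have C5-C1 and S9-C4 come at that point? At 42% of the stretch of the path in which the bonds change the electronic energy at B3LYP-D3(BJ)/def2-SVP in the gas phase is 13.2 kcal/mol above the complex of the two partners, with C5-C1 at 2.26 Å (bond order 0.28), S9-C4 at 2.64 Å (0.31).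

And how high is the climb, as a number you can quote? For the climb the calculation gives a barrier of 13.2 kcal/mol in electronic energy above the complex of the two partners at B3LYP-D3(BJ)/def2-SVP in the gas phase, and beside it stands a barrier of 15.6 kcal/mol in electronic energy above the complex of the two partners at ωB97M-V/def2-TZVP//B3LYP-D3(BJ)/def2-SVP in the gas phase.

Now walk on with your eye on C5-C1 and S9-C4. At 76% of the stretch of the path in which the bonds change the electronic energy at B3LYP-D3(BJ)/def2-SVP in the gas phase is 3.8 kcal/mol below the complex of the two partners, with C5-C1 at 1.79 Å (bond order 0.79), S9-C4 at 2.35 Å (0.75). The point at 76% of that stretch is not the path's end: its energy stands 30.9 kcal/mol above the minimum at the product end of the path. In the calculation, the step as drawn carries a reaction energy in electronic energy between the minima at the two ends of the path at B3LYP-D3(BJ)/def2-SVP in the gas phase that comes to -34.7 kcal/mol. This step's reaction energy is better taken from ωB97M-V/def2-TZVP, which on the same geometries gives -43.7 kcal/mol.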